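What happens to the atoms in `C[C:7](N/[CH:6]=[CH:3]/C)=[O:8]>>C[C:7]12N[CH:6]1[CH:3](C)[O:8]2`, and how large is its barrier under two kinds of calculation?

The class of this step gathers steps that start from one molecule, drawn from a public data set and recomputed alike, in each of which, as here, a carbon-carbon bond forms, a carbon-oxygen bond forms, a carbon-carbon double bond becomes a single bond and a carbon-oxygen double bond becomes a single bond. In the steps of one class the same bonds change and the same ones share an atom; the members have at most 9 non-hydrogen atoms.

Start with the groups at the four reacting atoms. C7 is the carbonyl carbon of an amide: it carries a methyl group and the nitrogen, and its double bond is to O8. The same nitrogen bears one hydrogen and sits on C6, which puts a single atom between C7 and C6. C6 is one end of a carbon-carbon double bond drawn trans, and it carries a hydrogen besides the nitrogen. C3 is the other end of that double bond, with a hydrogen and a methyl group. In the step, C7-C6 forms and C3-O8 forms, while C6-C3 drops to a single bond and C7-O8 drops to a single bond. At the saddle point the reacting atoms form a ring of four atoms. The product has two rings that share the new C7-C6 bond: a four-membered ring of C7, C6, C3 and O8, and a three-membered ring closed through the nitrogen. C7 now carries the methyl group, the nitrogen, O8 and C6 by single bonds, and O8 is an ether oxygen between C7 and C3.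

Geometries from B3LYP-D3(BJ)/def2-SVP; on them electronic energies in the gas phase, barriers from the minimum at the reactant end of the path. At B3LYP/def2-SVP this step's barrier is 92.4 kcal/mol, at B3LYP-D3(BJ)/def2-SVP 91.6 kcal/mol: a move by -0.8 kcal/mol. Of its class 118 steps are computed alike: for them that move has a median of -0.4 kcal/mol, and eight of ten lie between -0.9 kcal/mol and +0.4 kcal/mol: this step lies inside that span. A small median move, -0.4 kcal/mol: the allowance is what to mind; for a next step of this class computed alike, add the class's median to its barrier at B3LYP/def2-SVP and allow 0.8 kcal/mol either way for the barrier at B3LYP-D3(BJ)/def2-SVP: eight of ten or more of the counted steps lay inside. If nothing is added, this step's barrier at B3LYP/def2-SVP is 0.8 kcal/mol off the one at B3LYP-D3(BJ)/def2-SVP; once the median is added the distance is 0.4 kcal/mol (the sum: 92.0 kcal/mol): within the allowance. This step belongs to the 118 steps counted.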